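What happens to the barrier for loss of carbon dioxide from a four-membered cyclic ester when the 4-bromophenyl group on the ring is exchanged for a 3-furyl group?

The reaction of the 4-bromophenyl member is drawn as `C[C:8]1(C)[C:5](=O)[O:1][C@H:7]1c1ccc(Br)cc1>>C[C:8](C)=[CH:7]c1ccc(Br)cc1.O=[C:5]=[O:1]`, and that of the 3-furyl member as `C[C:8]1(C)[C:5](=O)[O:1][C@@H:7]1c1ccoc1>>C[C:8](C)=[CH:7]c1ccoc1.O=[C:5]=[O:1]`. In both, C8 carries two methyl groups and is bonded to the carbonyl carbon C5, while C7 carries one hydrogen, the ring oxygen O1 and the varied group. Read from the drawings, C8-C5 and C7-O1 break, while C8-C7 and O1-C5 each rise to a double bond. The changed group stands directly on C7, an atom that loses its bond to O1 in the reaction. The 4-bromophenyl group is a six-membered carbon ring with bromine opposite the point of attachment. The 3-furyl group is a five-membered ring holding one oxygen.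

The forecaster reasoned that C7-O1 would break ahead of C8-C5 and would leave C7 with a partial positive charge. It argued that a group able to push electron density toward C7 would lower the barrier. The forecaster judged that the 3-furyl ring would support that charge appreciably, and it thought the 4-bromophenyl group would slightly oppose it. The 3-furyl member should then have the lower barrier. The forecaster also expected the gap to stay limited, since the charge would be partial and the effect would pass through one attached ring.

Unless something else is named, an energy here is an electronic energy at ωB97M-V/def2-TZVP on geometries from B3LYP-D3(BJ)/def2-SVP in the gas phase, and a barrier is counted from the reactant at its lowest located minimum. The blind forecast that the 3-furyl member would have the lower barrier holds: the barrier in electronic energy above the reactant at its lowest located minimum at ωB97M-V/def2-TZVP//B3LYP-D3(BJ)/def2-SVP in the gas phase for the 4-bromophenyl member, 44.1 kcal/mol, is higher than that for the 3-furyl member, 39.4 kcal/mol. In the calculation, the barrier in electronic energy above the reactant at its lowest located minimum at ωB97M-V/def2-TZVP//B3LYP-D3(BJ)/def2-SVP in the gas phase of the 4-bromophenyl member lies 4.7 kcal/mol above that of the 3-furyl member. On the size of that gap, the blind forecast of 2.0 kcal/mol for the gap by which the 3-furyl member would lie below the other, both barriers taken in electronic energy above the reactant at its lowest located minimum at ωB97M-V/def2-TZVP//B3LYP-D3(BJ)/def2-SVP in the gas phase, came out 2.7 kcal/mol too small.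

Now the two transition states, bond by bond. The bond orders are of Wiberg's kind, in the IAO basis, at B3LYP-D3(BJ)/def2-SVP. The bond at the changed group is C7-O1, and the next to ask about is C8-C5. The two members are about the same in the C8-C5 distance, the C7-O1 distance, the share of its change in bond order that C8-C5 has made and the share of its change in bond order that C7-O1 has made, all at the transition state. On the position along the path, the transition state is central in both members. Within each member, the two breaking bonds can be set against each other: at the transition state of the 4-bromophenyl member, C8-C5 is less advanced than C7-O1, and C7-O1 is further along than C8-C5 at the transition state of the 3-furyl member.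

The step ends at the substituted alkene and carbon dioxide, and the reaction energy in electronic energy between the separate, relaxed molecules of the two sides at ωB97M-V/def2-TZVP//B3LYP-D3(BJ)/def2-SVP in the gas phase for the 3-furyl member, -9.3 kcal/mol, and that for the 4-bromophenyl member, -8.9 kcal/mol, are about the same. Finally, for the geometry optimisation itself, the barrier in electronic energy above the reactant at its lowest located minimum at B3LYP-D3(BJ)/def2-SVP in the gas phase for the 4-bromophenyl member, 37.0 kcal/mol, is higher than that for the 3-furyl member, 32.6 kcal/mol.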